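Let us start from what is drawn. In `CS[CH:1]=[C:6]=O` the carbon C1 carries a methylthio group and a hydrogen, and its neighbour C6 carries the oxygen of the cumulated unit. In `C1C[CH:8]=[CH:7]O1` the carbon C7 sits next to the ring oxygen of a five-membered ring, and C8 sits next to a ring methylene. The product `CS[C@@H:1]1[C:6](=O)[C@H:7]2OCC[C@@H:8]12` tells us what must happen: C1-C8 forms, C6-C7 forms, and a four-membered ring appears, fused to the oxygen ring.

What would one say with no computer at hand? The forecaster reasoned that C6 is the electrophilic carbon of the first partner and that C8 is the nucleophilic carbon of the second. It reasoned that the pairing drawn here joins C6 to the oxygen-bearing C7, so that the usual help from charge separation would be only partly used. The forecaster expected the climb to lie above that of the other regiochemistry, yet it thought the reactive cumulated partner and the easy approach would keep it moderate. For the reaction energy, the forecaster argued that trading two pi bonds for two sigma bonds should pay well, and that ring strain and lost conjugation to sulfur would trim the gain.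

Now we need an energy, and with it a convention: unless something else is named, an energy here is an electronic energy at ωB97M-V/def2-TZVP on geometries from B3LYP-D3(BJ)/def2-SVP in the gas phase, and a barrier is counted from the separated molecules. For this saddle point the calculation gives a 25.9 kcal/mol barrier in electronic energy above the separated molecules at ωB97M-V/def2-TZVP//B3LYP-D3(BJ)/def2-SVP in the gas phase. On that height, the blind forecast of 27.0 kcal/mol for the barrier in electronic energy above the separated molecules at ωB97M-V/def2-TZVP//B3LYP-D3(BJ)/def2-SVP in the gas phase came out 1.1 kcal/mol too high, which counts as a hit. Across the saddle point the products lie at a reaction energy of -24.8 kcal/mol in electronic energy between the separate, relaxed molecules of the two sides at ωB97M-V/def2-TZVP//B3LYP-D3(BJ)/def2-SVP in the gas phase. The blind forecast of -36.0 kcal/mol for the reaction energy in electronic energy between the separate, relaxed molecules of the two sides at ωB97M-V/def2-TZVP//B3LYP-D3(BJ)/def2-SVP in the gas phase came out 11.2 kcal/mol too low.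

That was one way of quoting this barrier, and we can vary the level. Side by side, keeping the structures of the saddle point and of the minima on both sides as B3LYP-D3(BJ)/def2-SVP gave them, the barrier in electronic energy above the separated molecules in the gas phase is 17.8 kcal/mol at B3LYP-D3(BJ)/def2-SVP, 21.7 kcal/mol at M06-2X/6-31G(d), 17.4 kcal/mol at PBE0-D3(BJ)/def2-TZVP and 25.9 kcal/mol at ωB97M-V/def2-TZVP. Against the geometry's own level, going from B3LYP-D3(BJ)/def2-SVP to M06-2X/6-31G(d)//B3LYP-D3(BJ)/def2-SVP, in electronic energy in the gas phase, raises the barrier, counted from the separated molecules, by 4.0 kcal/mol. For the remaining hybrid, going from B3LYP-D3(BJ)/def2-SVP to PBE0-D3(BJ)/def2-TZVP//B3LYP-D3(BJ)/def2-SVP, in electronic energy in the gas phase, moves the barrier, counted from the separated molecules, by 0.4 kcal/mol, which counts as about the same.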